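What does "the barrier" of this step mean, when one saddle point can be quoted as several correct numbers?

In `CO/[CH:2]=[CH:4]/[CH:3]=[CH2:1].C[C:7](C1CC1)=[S:9]>>CO[C@H:2]1[CH:4]=[CH:3][CH2:1][C@@:7](C)(C2CC2)[S:9]1`, a methoxy group sits on C2 at one end of the diene, and C1 at the other end is a methylene end. The thiocarbonyl carbon C7 carries a methyl group and a cyclopropyl group, and its double bond runs to S9. As drawn, from left to right, this step is a hetero-Diels-Alder reaction of a diene with a thiocarbonyl compound. C1-C7 and C2-S9 form. C7-S9 drops to a single bond, C1-C3 drops to a single bond, C4-C2 drops to a single bond, and C3-C4 rises to a double bond. The transition state is endo, with cyclopropyl as the reference group, and its reacting atoms form a ring of six atoms.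

How high does the saddle point stand? What becomes of that height when the kind of energy changes? And what becomes of it when the count starts from another zero?

The setting, unless another is named: electronic energy, ωB97M-V/def2-TZVP//B3LYP-D3(BJ)/def2-SVP, the gas phase, with a barrier measured from the separated molecules. The calculation finds a barrier of 13.7 kcal/mol in electronic energy above the separated molecules at ωB97M-V/def2-TZVP//B3LYP-D3(BJ)/def2-SVP in the gas phase. Zero-point energy is the energy of vibration that a molecule retains in its lowest vibrational state. Including that term leads to a barrier of 15.3 kcal/mol in electronic energy with zero-point energy above the separated molecules at ωB97M-V/def2-TZVP//B3LYP-D3(BJ)/def2-SVP in the gas phase. Enthalpy comes next, with a barrier of 14.6 kcal/mol in enthalpy above the separated molecules at ωB97M-V/def2-TZVP//B3LYP-D3(BJ)/def2-SVP in the gas phase. The barrier, counted from the separated molecules, moves by 0.9 kcal/mol when enthalpy takes the place of electronic energy at B3LYP-D3(BJ)/def2-SVP in the gas phase: the two values count as about the same. The step in free energy has a barrier of 29.0 kcal/mol in free energy (harmonic, 1 atm) above the separated molecules at ωB97M-V/def2-TZVP//B3LYP-D3(BJ)/def2-SVP in the gas phase. The treatment of the low modes is the next term, with a barrier of 29.5 kcal/mol in free energy (low modes after Grimme, 1 atm) above the separated molecules at ωB97M-V/def2-TZVP//B3LYP-D3(BJ)/def2-SVP in the gas phase. Changing the standard state leads to a barrier of 27.1 kcal/mol in free energy (harmonic, 1 M) above the separated molecules at ωB97M-V/def2-TZVP//B3LYP-D3(BJ)/def2-SVP in the gas phase. With that standard state and the low modes after Grimme, the step has a barrier of 27.6 kcal/mol in free energy (low modes after Grimme, 1 M) above the separated molecules at ωB97M-V/def2-TZVP//B3LYP-D3(BJ)/def2-SVP in the gas phase.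

From where is the barrier counted? The separated molecules have served as the zero so far. The two partners also form a complex, and that minimum at the reactant end of the path is a zero of its own. From it the computed step shows a barrier of 15.4 kcal/mol in electronic energy above the complex of the two partners at ωB97M-V/def2-TZVP//B3LYP-D3(BJ)/def2-SVP in the gas phase. In free energy, the same zero carries a barrier of 20.3 kcal/mol in free energy (harmonic, 1 M) above the complex of the two partners at ωB97M-V/def2-TZVP//B3LYP-D3(BJ)/def2-SVP in the gas phase. Counted from the complex of the two partners the barrier in electronic energy at B3LYP-D3(BJ)/def2-SVP in the gas phase is 2.9 kcal/mol higher than counted from the separated molecules. One caution: in a basis of this size each partner borrows the other's basis functions once the two are close, which lowers the complex and the transition state by a few kcal/mol against the separated molecules (basis-set superposition).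

Where does the step lead? The path ends with a reaction energy that comes to -26.4 kcal/mol in electronic energy between the minima at the two ends of the path at ωB97M-V/def2-TZVP//B3LYP-D3(BJ)/def2-SVP in the gas phase. The geometry level has a reaction energy that comes to -21.9 kcal/mol in electronic energy between the minima at the two ends of the path at B3LYP-D3(BJ)/def2-SVP in the gas phase.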